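Student: If a paper quotes one barrier for this cycloaddition, how far does that number depend on the level at which it was obtained?

Tutor: Let us begin with the two molecules as they are drawn. The first is `CN(C)C(=O)[CH:2]=[N+:6]=[N-:7]`. Its reacting carbon C2 carries one hydrogen and the carbonyl carbon of a dimethylamide group, and it is joined to N6, which is drawn with a positive formal charge. N6 is joined in turn to the terminal N7, drawn with a negative formal charge. The second molecule is `C/[CH:3]=[CH:9]/C=O`. Here C3 bears a methyl group and C9 bears the aldehyde group, and the two are linked by a double bond drawn as trans.

Now look at the product, `CN(C)C(=O)[C@@H:2]1[N:6]=[N:7][C@@H:9](C=O)[C@@H:3]1C`. C2 has become attached to C3, and N7 to C9. Two bonds therefore form: C2-C3 is a new bond, and N7-C9 is a new bond. C2-N6 drops to a single bond, and C3-C9 drops to a single bond as well. At the saddle point the reacting atoms C2, N6, N7, C9 and C3 make up a ring of five atoms.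

The saddle point and the minima on both sides were optimised at B3LYP-D3(BJ)/def2-SVP in the gas phase. The two other levels are single points on those same structures. That leaves your question in two parts. What does going to each of the other levels do to the barrier? And how high is the barrier at each of them?

A convention comes before any energy: barriers are counted from the separated molecules; unless something else is named they are given in electronic energy, in the gas phase, at B3LYP-D3(BJ)/def2-SVP.

Take the shifts to begin with, one level after the other. For this saddle point, going from B3LYP-D3(BJ)/def2-SVP to B3LYP/6-31G(d)//B3LYP-D3(BJ)/def2-SVP, in electronic energy in the gas phase, raises the barrier, counted from the separated molecules, by 9.2 kcal/mol. For the remaining level, going from B3LYP-D3(BJ)/def2-SVP to M06-2X/6-31G(d)//B3LYP-D3(BJ)/def2-SVP, in electronic energy in the gas phase, raises the barrier, counted from the separated molecules, by 1.9 kcal/mol.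

Then come the barriers themselves, in the same order of levels. At the geometry's own level the calculation finds a barrier of 9.4 kcal/mol in electronic energy above the separated molecules at B3LYP-D3(BJ)/def2-SVP in the gas phase. The next single point yields a barrier of 18.6 kcal/mol in electronic energy above the separated molecules at B3LYP/6-31G(d)//B3LYP-D3(BJ)/def2-SVP in the gas phase. The remaining single point comes out as a barrier of 11.3 kcal/mol in electronic energy above the separated molecules at M06-2X/6-31G(d)//B3LYP-D3(BJ)/def2-SVP in the gas phase.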